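Which bonds have to be made and broken in `[BH3-:1][NH3+:7].C1CC1[N:2]=[CH2:8]>>[BH2:1][NH2:7].C1CC1[NH:2][CH3:8]`? You need H7-N2 and H1-C8 as new bonds, while H7-N7 and B1-H1 break. As drawn, from left to right, this step is a transfer of two hydrogens from an amine borane to an imine. Now look at the left side. What does the amine borane carry? B1 bears three hydrogens, H1 among them, and a formal negative charge; N7 bears three hydrogens, H7 among them, and a formal positive charge. And the imine? C8 is a methylene end, double-bonded to N2, and N2 carries a three-membered carbon ring. On the right side, C8-N2 drops to a single bond. N2 now bears the former H7 beside the ring, and C8 is a methyl group. B1 and N7 each bear two hydrogens and no formal charge. Barriers from the separated molecules, in electronic energy, in the gas phase, on geometries optimised at B3LYP-D3(BJ)/def2-SVP. The barrier of this step: 5.6 kcal/mol at B3LYP-D3(BJ)/def2-SVP; 13.2 kcal/mol at ωB97M-V/def2-TZVP; the move, +7.6 kcal/mol. Its class, 122 steps computed alike, has a median of +7.8 kcal/mol for that change, with eight of ten from +6.9 kcal/mol to +8.8 kcal/mol: this step lies inside that span. For a next step computed alike expect the barrier at ωB97M-V/def2-TZVP within 1.0 kcal/mol of its barrier at B3LYP-D3(BJ)/def2-SVP plus the class's median: the sum lay that near in eight of ten or more of the steps counted. With nothing added this step's barrier at B3LYP-D3(BJ)/def2-SVP lies 7.6 kcal/mol from the one at ωB97M-V/def2-TZVP; the class's median brings it to 13.4 kcal/mol, which is 0.2 kcal/mol off: within the allowance. This step belongs to the 122 steps counted.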